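`CC(C)(c1cccc(F)c1)[C:9]#[CH:1].Cl[B:6](Cl)[Cl:4]`

C1-B6 and C9-Cl4 have to be made and B6-Cl4 has to be broken in `CC(C)(c1cccc(F)c1)[C:9]#[CH:1].Cl[B:6](Cl)[Cl:4]>>CC(C)(c1cccc(F)c1)/[C:9](=[CH:1]/[B:6](Cl)Cl)[Cl:4]`. The left side holds two molecules: the terminal alkyne `[CH:1]#[C:9]C(C)(C)c1cccc(F)c1` and boron trichloride `Cl[B:6](Cl)[Cl:4]`. The right side holds one molecule, the alkenyl dichloroborane `CC(C)(/[C:9]([Cl:4])=[CH:1]/[B:6](Cl)Cl)c1cccc(F)c1`. As drawn, from left to right, this step is a haloboration of an alkyne, boron and the halogen adding to one side over four centres. In the alkyne, C1 is the terminal carbon and bears a hydrogen atom. C9, the internal carbon, bears a quaternary carbon, and that carbon carries two methyl groups and a phenyl ring with fluorine meta to the point of attachment. Of the three chlorine atoms on B6, Cl4 is the one that ends up on carbon. The new bonds place boron on the terminal carbon C1 and chlorine on the internal carbon C9. B6 in the product is bonded to C1 and to two chlorine atoms. C1-C9, a triple bond in the alkyne, is a double bond in the product. Across that double bond, as drawn, B6 and Cl4 stand cis to each other, and B6 stands trans to the quaternary carbon. The product contains every atom of both starting molecules, and no separate fragment appears on the right side. None of the three structures carries a formal charge. Throughout this class two molecules become one; each reaction energy is the difference between the separate, relaxed molecules of the two sides: what the product side has, less what the reactant side has; a single level serves throughout, B3LYP-D3(BJ)/def2-SVP in the gas phase, for geometries and harmonic frequencies too. The electronic reaction energy of this step, -23.9 kcal/mol, becomes -20.9 kcal/mol with zero-point energy: the correction amounts to +3.0 kcal/mol. Zero-point energy is what vibrations hold even at absolute zero, and the correction is its change from the reactant side to the product side; where two molecules join, part of their translation and rotation turns into new vibrations, which add to the product side's zero-point energy. Across all classes, over 30,156 computed steps in which two molecules become one (none larger than 28 non-hydrogen atoms), the middle one of the corrections is +4.5 kcal/mol; four in five stay between +3.4 kcal/mol and +5.6 kcal/mol; without a class to go by, the rule by the count of molecules gives the estimate: the electronic reaction energy plus 4.5 kcal/mol, with a margin of 1.1 kcal/mol. That margin comes from the classes counted, most of them cycloadditions, and holds less often outside them. In this class by itself 87 steps are counted: a median correction of +2.7 kcal/mol, with four in five from +2.4 kcal/mol to +3.0 kcal/mol; this step's own correction lies at the upper end of that range. The class's own rule puts the reaction energy with zero-point energy of a further step of the class at its electronic reaction energy plus 2.7 kcal/mol, margin 0.3 kcal/mol, and at least four in five of the counted corrections lie that near the median; what the margin covers is the correction's spread, not the error of a reaction energy. Worked on this step, the rule by the count of molecules gives -19.4 kcal/mol; the calculation has -20.9 kcal/mol; the two lie 1.5 kcal/mol apart, outside the count's margin of 1.1 kcal/mol. With the class's median instead, -23.9 kcal/mol plus 2.7 kcal/mol makes -21.2 kcal/mol, 0.3 kcal/mol away from the computed -20.9 kcal/mol, inside the class's margin of 0.3 kcal/mol; on this step the class's rule is the closer of the two.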